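I start with what is drawn. One partner is `O=[C:5]=[CH:7]Br`. C5 carries a doubly bonded oxygen and is doubly bonded to C7. C7 carries one hydrogen and the bromine. The other partner is `CCO[CH:1]=[CH2:4]`. C1 bears the ethoxy group and one hydrogen. C4 is a plain methylene end.

The product is `CCO[C@H:1]1[C:5](=O)[C@@H:7](Br)[CH2:4]1`. I trace the ring: C1, C5, C7, C4, back to C1. Four carbons. The carbonyl oxygen stays on C5. The ethoxy group stays on C1, the bromine on C7.

Now the bookkeeping. C5-C1 forms. C7-C4 forms. C7-C5 drops to a single bond. C1-C4 drops to a single bond. That is the whole list.

What is open? Which of the two new bonds changes first along the path? Where on the path does the energy top out, and how do the four carbons stand there? How high is the top?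

I need conventions before I walk. For the words on bonding, by bond order is meant the Wiberg bond order in the IAO basis, by charge the IAO charge. For the energies, the level is B3LYP-D3(BJ)/def2-SVP in the gas phase and the energies are given in electronic energy, unless something else is named; a barrier is counted from the complex of the two partners.

I take the sequence question at once, and the computed path settles it: along the path C5-C1 changes before C7-C4.

Next, the top of the path. There I look at the two gaps that have to close, the one from the carbonyl carbon to the ethoxy-bearing carbon and the one from the bromine-bearing carbon to the methylene end. In the calculation, at 44% of the stretch of the path in which the bonds change the electronic energy at B3LYP-D3(BJ)/def2-SVP in the gas phase is 26.8 kcal/mol above the complex of the two partners, with C7-C4 at 2.40 Å (bond order 0.32), C5-C1 at 1.77 Å (0.58).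

How high is that as a barrier? The path's own level yields a barrier in electronic energy above the complex of the two partners at B3LYP-D3(BJ)/def2-SVP in the gas phase that comes to 26.8 kcal/mol. I set the second level right beside it. On the same geometries, the single-point energies yield a barrier in electronic energy above the complex of the two partners at ωB97M-V/def2-TZVP//B3LYP-D3(BJ)/def2-SVP in the gas phase that comes to 31.5 kcal/mol.

I move on to the product end of the stretch. The same two distances are what I watch. I also want the energy there, counted from the same zero. What is left of the gap at the methylene end? Close to the end of the stretch, at 97% of the stretch of the path in which the bonds change the electronic energy at B3LYP-D3(BJ)/def2-SVP in the gas phase is 6.4 kcal/mol above the complex of the two partners, with C7-C4 at 1.78 Å (bond order 0.88), C5-C1 at 1.53 Å (0.90).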